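In the step `Fc1cc(F)cc([C:1]2=[C:4](C(F)(F)F)[CH2:9][N:3]=[N:7][CH2:8]2)c1>>Fc1cc(F)cc([C:1]([C:4](C(F)(F)F)=[CH2:9])=[CH2:8])c1.[N:3]#[N:7]`, the six-membered ring of the reactant carries a difluorophenyl group on C1 and a trifluoromethyl group on C4, and these two substituted carbons share the ring's carbon-carbon double bond. Next to them stand two methylene carbons, C8 on C1 and C9 on C4. Each methylene carbon is bonded to one atom of the nitrogen-nitrogen double bond: C8 to N7 and C9 to N3. Two bonds break, C9-N3 and C8-N7, and N3 and N7 leave as a molecule of dinitrogen. In the drawn product, C9-C4 rises to a double bond, C1-C8 rises to a double bond, N3-N7 rises to a triple bond, and C4-C1 drops to a single bond. As drawn, from left to right, this step is a retro-Diels-Alder loss of dinitrogen from a 3,6-dihydropyridazine to a diene.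

How high is the barrier of this step, and how far does that number differ from one level to another? What is the reaction energy at each of them? The saddle point and the minima on both sides were optimised at B3LYP-D3(BJ)/def2-SVP, and every other level here is a single point on those geometries. The level is B3LYP-D3(BJ)/def2-SVP in the gas phase and the energies are given in electronic energy, unless something else is named; a barrier is counted from the reactant at its lowest located minimum.

The dispersion term comes in at the geometry's own level. In the calculation, at B3LYP-D3(BJ)/def2-SVP, in electronic energy, the D3(BJ) dispersion term moves the barrier, counted from the reactant at its lowest located minimum, by 0.3 kcal/mol, which counts as about the same. The next single point keeps the functional and changes the basis set: going from B3LYP-D3(BJ)/def2-SVP to B3LYP-D3(BJ)/6-31G(d)//B3LYP-D3(BJ)/def2-SVP, in electronic energy in the gas phase, moves the barrier, counted from the reactant at its lowest located minimum, by 0.6 kcal/mol, which counts as about the same. Another functional on another basis set comes next, and going from B3LYP-D3(BJ)/def2-SVP to PBE0-D3(BJ)/def2-TZVP//B3LYP-D3(BJ)/def2-SVP, in electronic energy in the gas phase, raises the barrier, counted from the reactant at its lowest located minimum, by 2.5 kcal/mol. The remaining single point pairs a further functional with the original basis set, and here going from B3LYP-D3(BJ)/def2-SVP to ωB97X-D/def2-SVP//B3LYP-D3(BJ)/def2-SVP, in electronic energy in the gas phase, raises the barrier, counted from the reactant at its lowest located minimum, by 5.4 kcal/mol.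

The computed barriers themselves stand in the same order of levels. Keeping the structures of the saddle point and of the minima on both sides as B3LYP-D3(BJ)/def2-SVP gave them, the barrier in electronic energy above the reactant at its lowest located minimum in the gas phase is 10.4 kcal/mol at B3LYP-D3(BJ)/def2-SVP, 10.7 kcal/mol at B3LYP/def2-SVP, 9.7 kcal/mol at B3LYP-D3(BJ)/6-31G(d), 12.9 kcal/mol at PBE0-D3(BJ)/def2-TZVP and 15.8 kcal/mol at ωB97X-D/def2-SVP.

The remaining question concerns the two sides of the reaction, the reactant on one and the diene with dinitrogen on the other. The calculation arrives at a reaction energy of -29.7 kcal/mol in electronic energy between the separate, relaxed molecules of the two sides at B3LYP-D3(BJ)/def2-SVP in the gas phase. Among the single points stand a reaction energy of -33.6 kcal/mol in electronic energy between the separate, relaxed molecules of the two sides at B3LYP/def2-SVP//B3LYP-D3(BJ)/def2-SVP in the gas phase and a reaction energy of -28.7 kcal/mol in electronic energy between the separate, relaxed molecules of the two sides at B3LYP-D3(BJ)/6-31G(d)//B3LYP-D3(BJ)/def2-SVP in the gas phase. The series closes with a reaction energy of -26.8 kcal/mol in electronic energy between the separate, relaxed molecules of the two sides at PBE0-D3(BJ)/def2-TZVP//B3LYP-D3(BJ)/def2-SVP in the gas phase and a reaction energy of -28.0 kcal/mol in electronic energy between the separate, relaxed molecules of the two sides at ωB97X-D/def2-SVP//B3LYP-D3(BJ)/def2-SVP in the gas phase. Outside that comparison, ωB97M-V/def2-TZVP, which benchmarks usually find more accurate, gives this step a reaction energy of -36.3 kcal/mol on the same geometries.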